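One bond has to form in `C[Si](C)(C)c1ccc[c:9]([N:4]=[N+:6]=[N-:7])[n:5]1>>C[Si](C)(C)c1ccc[c:9]2[n:4][n:6][n:7][n:5]12`: N5-N7, the new bond between the ring nitrogen N5 and the terminal azide nitrogen N7. No bond is drawn as breaking. The azide chain runs from C9 through N4 and N6 to N7, and C9 stands next to N5 in the ring, so N7 and N5 are linked through that chain from the outset. The trimethylsilyl group sits on the other ring carbon bonded to N5, and nothing is drawn as changing there. As drawn, from left to right, this step is an azide-tetrazole ring closure.

Which level supplies the structures? The saddle point and the minima on both sides were optimised at B3LYP-D3(BJ)/def2-SVP in gas phase. Every other level named here is a single point on those structures.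

What does closing the new bond cost, and how far does that number differ from level to level? The differences come up for answer here, and the barriers themselves after them. Unless something else is named, barriers are counted from the reactant at its lowest located minimum and given in electronic energy, in the gas phase, at B3LYP-D3(BJ)/def2-SVP.

Two of the other levels keep the basis set of the geometry's own level. Set against B3LYP-D3(BJ)/def2-SVP, B3LYP/def2-SVP//B3LYP-D3(BJ)/def2-SVP raises the barrier, counted from the reactant at its lowest located minimum, by 1.3 kcal/mol; both barriers are in electronic energy in the gas phase. Set against B3LYP-D3(BJ)/def2-SVP, ωB97X-D/def2-SVP//B3LYP-D3(BJ)/def2-SVP raises the barrier, counted from the reactant at its lowest located minimum, by 1.7 kcal/mol; both barriers are in electronic energy in the gas phase.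

Two more levels share a different basis set. Set against B3LYP-D3(BJ)/def2-SVP, ωB97X-D/6-311+G(d,p)//B3LYP-D3(BJ)/def2-SVP moves the barrier, counted from the reactant at its lowest located minimum, by 0.8 kcal/mol: the two values count as about the same; both barriers are in electronic energy in the gas phase. Set against B3LYP-D3(BJ)/def2-SVP, M06-2X/6-311+G(d,p)//B3LYP-D3(BJ)/def2-SVP raises the barrier, counted from the reactant at its lowest located minimum, by 2.3 kcal/mol; both barriers are in electronic energy in the gas phase.

One level remains, with a functional and a basis set of its own. Set against B3LYP-D3(BJ)/def2-SVP, ωB97M-V/def2-TZVP//B3LYP-D3(BJ)/def2-SVP moves the barrier, counted from the reactant at its lowest located minimum, by 0.2 kcal/mol: the two values count as about the same; both barriers are in electronic energy in the gas phase.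

How high, then, is the barrier itself at each level? The closure of N5-N7 meets an 18.0 kcal/mol barrier in electronic energy above the reactant at its lowest located minimum at B3LYP-D3(BJ)/def2-SVP in the gas phase. Next in the sequence stands a 19.3 kcal/mol barrier in electronic energy above the reactant at its lowest located minimum at B3LYP/def2-SVP//B3LYP-D3(BJ)/def2-SVP in the gas phase. Then comes a 19.7 kcal/mol barrier in electronic energy above the reactant at its lowest located minimum at ωB97X-D/def2-SVP//B3LYP-D3(BJ)/def2-SVP in the gas phase. The calculation continues with an 18.8 kcal/mol barrier in electronic energy above the reactant at its lowest located minimum at ωB97X-D/6-311+G(d,p)//B3LYP-D3(BJ)/def2-SVP in the gas phase. After that stands a 20.3 kcal/mol barrier in electronic energy above the reactant at its lowest located minimum at M06-2X/6-311+G(d,p)//B3LYP-D3(BJ)/def2-SVP in the gas phase. The sequence closes with an 18.2 kcal/mol barrier in electronic energy above the reactant at its lowest located minimum at ωB97M-V/def2-TZVP//B3LYP-D3(BJ)/def2-SVP in the gas phase.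

And what separates the two ends of the step? For the structures as drawn, the calculation has a reaction energy of -4.5 kcal/mol in electronic energy between the reactant and the product, each at its lowest located minimum at B3LYP-D3(BJ)/def2-SVP in the gas phase. Next stands a reaction energy of -2.8 kcal/mol in electronic energy between the reactant and the product, each at its lowest located minimum at B3LYP/def2-SVP//B3LYP-D3(BJ)/def2-SVP in the gas phase. Then comes a reaction energy of -8.6 kcal/mol in electronic energy between the reactant and the product, each at its lowest located minimum at ωB97X-D/def2-SVP//B3LYP-D3(BJ)/def2-SVP in the gas phase. The sequence continues with a reaction energy of -8.7 kcal/mol in electronic energy between the reactant and the product, each at its lowest located minimum at ωB97X-D/6-311+G(d,p)//B3LYP-D3(BJ)/def2-SVP in the gas phase. After that stands a reaction energy of -8.4 kcal/mol in electronic energy between the reactant and the product, each at its lowest located minimum at M06-2X/6-311+G(d,p)//B3LYP-D3(BJ)/def2-SVP in the gas phase. The remaining value is a reaction energy of -9.9 kcal/mol in electronic energy between the reactant and the product, each at its lowest located minimum at ωB97M-V/def2-TZVP//B3LYP-D3(BJ)/def2-SVP in the gas phase.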